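`C[N-:4][N+:3]#[C:1]c1ccc(F)cc1.C=[C:8]=[CH2:7]`

Notes to self on this step. Start with the ring at the saddle point: five reacting atoms, C1, N3, N4, C7 and C8, and every bond that changes here lies in it. Written out, the reaction is `C[N-:4][N+:3]#[C:1]c1ccc(F)cc1.C=[C:8]=[CH2:7]>>C=[C:8]1[C:1](c2ccc(F)cc2)=[N:3][N:4](C)[CH2:7]1`.

Take the left partner, `C[N-:4][N+:3]#[C:1]c1ccc(F)cc1`. A methyl group stands on N4, which carries the formal minus charge; N3 carries the formal plus charge and is drawn with a triple bond to C1; C1 bears the para-fluorophenyl ring. So the chain C1, N3, N4 is a three-atom unit with both ends open to a new bond. The right partner is allene, `C=[C:8]=[CH2:7]`: three carbons in a row and two double bonds, with C8 the middle carbon and C7 one terminal methylene, while the other terminal methylene carries no label. C8 and C7 are the two-atom unit here, which means one double bond of the allene reacts and the other stays untouched.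

Which atom goes to which carbon? The product answers that: `C=[C:8]1[CH2:7][N:4](C)[N:3]=[C:1]1c1ccc(F)cc1`. C1 is bonded to C8 and N4 is bonded to C7, so C1-C8 and N4-C7 are the two new bonds. Count round the product ring: C1, N3, N4, C7, C8, five atoms. C8-C7 drops to a single bond. C1-N3, drawn triple in the reactant, is drawn double in the product. The unlabelled methylene stays double-bonded to C8 and ends up outside the ring as an exocyclic double bond. The formal charges on N3 and N4 are gone in the product, where N4 holds its methyl group, N3 and C7.

So how high is the barrier for this step?

Each number in a solvent rests on single points at the gas-phase geometries, in electronic energy at B3LYP-D3(BJ)/def2-SVP, and is set against the gas phase; the barrier is counted from the complex of the two partners; up to 0.5 kcal/mol counts as about the same. In the calculation the step has a barrier of 11.2 kcal/mol in the gas phase. In acetonitrile the conductor-like model raises the barrier by 0.7 kcal/mol and SMD raises it by 0.8 kcal/mol. In toluene the conductor-like model raises the barrier by 0.3 kcal/mol and SMD raises it by 0.6 kcal/mol: the first counts as about the same as in the gas phase. Between the two solvents in the conductor-like model the barrier differs by 0.4 kcal/mol, which counts as about the same. By charge is meant the IAO charge.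

The labelled atoms are C1, N3 and N4 of the three-atom unit and C7 and C8 of the allene: C1-C8 and N4-C7 form, C8-C7 drops to a single bond, and C1-N3 is drawn double in the product. The labelled atoms bear 0.23 e less charge, whatever its sign, at the transition state than at the reactant end of the path. Of every 100 steps computed alike whose labelled atoms bear over 0.10 e less charge, signs aside, at the transition state, acetonitrile in the conductor-like model lowers the barrier in 31, leaves it about the same in 36 and raises it in 33: this step is one of the 33 with the higher barrier; in SMD acetonitrile raises this step's barrier.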